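`[N-:1]=[N+:4]=[O:9].COC[CH:3]=[C:5](C)C>>COC[C@@H:3]1[O:9][N:4]=[N:1][C:5]1(C)C`

`[N-:1]=[N+:4]=[O:9].C[C:5](C)=[CH:3]Oc1ccccc1>>C[C:5]1(C)[N:1]=[N:4][O:9][C@H:3]1Oc1ccccc1`

Each of the two reactions drawn here, read from left to right, is a 1,3-dipolar cycloaddition of nitrous oxide to an alkene.

Same in both: nitrous oxide is a three-atom chain, N1, N4, O9, with a formal minus charge on the end nitrogen N1 and a formal plus charge on the central N4. The partner in each is an alkene with a C3-C5 double bond. C5 carries two methyl groups, and C3 carries one hydrogen and one further group.

Two bonds form, O9-C3 and N1-C5, joining the ends of the chain to the two alkene carbons. C3-C5 drops to a single bond, and O9-N4 drops to a single bond. No bond is drawn as breaking outright.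

The one thing changed is the group on C3, an atom that gains a new bond. In the methoxymethyl member, that group is attached through its methylene carbon, which bears an ether oxygen capped by a methyl group. In the phenoxy member, it is attached through its oxygen, which bears a benzene ring.

Each product is a ring of five atoms: C3, O9, N4, N1 and C5. It holds a nitrogen-nitrogen double bond, the two methyl groups on C5, and a stereocentre at C3 that bears the changed group.

No lower barrier is named where the two lie within 1.0 kcal/mol; both kinds of energy are computed on one set of geometries, optimised at B3LYP-D3(BJ)/def2-SVP, with the harmonic frequencies from there; every barrier below is computed at B3LYP-D3(BJ)/def2-SVP in the gas phase; the zero of both barriers is the separated molecules; a free energy here means 298.15 K and an ideal gas at 1 atm for every molecule; two freely moving molecules have become one body at the saddle point, which trades translation and rotation for vibration, and the free energy counts this trade where the electronic energy does not.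

The methoxymethyl member comes to a barrier of 23.5 kcal/mol in electronic energy, the phenoxy member to one of 21.7 kcal/mol; the gap is 1.8 kcal/mol, and the lower barrier is the phenoxy member's.

The methoxymethyl member's barrier stands at 36.1 kcal/mol and the phenoxy member's at 34.2 kcal/mol in free energy; the gap is 1.9 kcal/mol, and the lower barrier is the phenoxy member's.

The change from electronic energy to free energy moves the methoxymethyl member's barrier by +12.6 kcal/mol and the phenoxy member's by +12.5 kcal/mol; with its sign, as the phenoxy member's barrier less the methoxymethyl member's, the gap reads -1.8 kcal/mol and then -1.9 kcal/mol: a move of 0.1 kcal/mol.

For the 214 pairs counted in this class, which 201 reactions make up, a barrier's move has a median size of 12.1 kcal/mol, a gap's move one of 0.3 kcal/mol, and eight of ten gaps move by no more than 0.7 kcal/mol; counted over the 120 pairs whose gap is called in electronic energy: the same order in free energy in 103, the other order in none, too close to call in 17; this pair is among those counted.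

Turning to a further pair of the class, the gap in free energy is usually found within 0.7 kcal/mol of the gap in electronic energy; against a gap's 0.3 kcal/mol, a barrier's own median move is 12.1 kcal/mol: twice as much or more; what is counted is what the change of the kind of energy does to a pair's gap, not the error of the harmonic treatment.

This pair's gap moves by 0.1 kcal/mol, within the allowance of 0.7 kcal/mol; the phenoxy member has the lower barrier in electronic energy and in free energy alike: the order holds.

How often such an estimate holds was counted on some computed cases of the class; for further cases it may hold less often.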